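Read off the structures as drawn, `C=C/[CH:6]=[CH:5]\[CH:4]=[CH:2]/[CH2:9]OC(C)(C)C>>C=C[CH2:6]/[CH:5]=[CH:4]\[CH:2]=[CH:9]\OC(C)(C)C` has a tert-butoxy group, attached through its oxygen, on the reacting carbon C9, and a vinyl group on the reacting carbon C6. As drawn, from left to right, this step is a [1,5]-sigmatropic hydrogen shift. The reactant is an open chain of seven carbons with three double bonds and no ring. One end of the chain is a methylene carbon, C9, which bears the oxygen and two hydrogens, one of them H9. C9 is bonded to C2, and C2 carries a double bond to C4. C4 is joined by a single bond to C5, and C5 carries a double bond to C6. C6 bears one hydrogen and the vinyl group, whose own double bond ends the chain and stays outside the named atoms. Both labelled double bonds are drawn cis, and across C2-C4 the atoms C5 and C9 stand on the same side. The tert-butyl group on the oxygen has no bond on the list of changes. H9-C9 breaks and H9-C6 forms, at the two ends of the five-carbon stretch from C9 to C6. Between those ends, C2-C4 drops to a single bond and C5-C6 drops to a single bond, while C9-C2 rises to a double bond and C4-C5 rises to a double bond. In the product, C6 is a methylene carbon between the vinyl group and C5, and C9 is a doubly bonded carbon bearing the oxygen and one hydrogen; the new double bond C9-C2 is drawn trans and the new double bond C4-C5 is drawn cis. On geometries from B3LYP-D3(BJ)/def2-SVP throughout: electronic energies in the gas phase, with barriers from the reactant at its lowest located minimum. Between B3LYP/def2-SVP and B3LYP-D3(BJ)/def2-SVP this step's barrier moves by -3.1 kcal/mol: from 36.4 kcal/mol to 33.3 kcal/mol. The class's own record, 502 steps computed alike: a median move of -1.2 kcal/mol, eight of ten from -2.9 kcal/mol to +0.6 kcal/mol: this step lies under the lower end of that span. A next step of this class computed alike: its barrier at B3LYP/def2-SVP plus the class's median, give or take 1.8 kcal/mol, is what to expect at B3LYP-D3(BJ)/def2-SVP: it held in eight of ten or more of these steps. On this step itself 36.4 kcal/mol with the median added gives 35.2 kcal/mol, 1.9 kcal/mol from the 33.3 kcal/mol at B3LYP-D3(BJ)/def2-SVP: outside that allowance.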